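The question: how does the step `O=[C:7]=[C:1](Cl)Cl.CC(C)CC(C)(C)[C:5]#[CH:8]>>CC(C)CC(C)(C)[C:5]1=[CH:8][C:1](Cl)(Cl)[C:7]1=O` run, from the drawn structures to its transition state and to where it ends?

C1 carries two chlorine atoms and stands in a double bond to C7, and C7 carries the oxygen in a second double bond. C8 carries one hydrogen and stands in a triple bond to C5. C5 bears a quaternary carbon, and that carbon holds two methyl groups and an isobutyl group. Partner A is `O=[C:7]=[C:1](Cl)Cl`, which bears C1 and C7, and partner B is `[CH:8]#[C:5]C(C)(C)CC(C)C`, which bears C5 and C8. As drawn, from left to right, this step is a [2+2] cycloaddition of a ketene with an alkyne to a cyclobutenone.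

Two bonds form, C1-C8 and C7-C5: the carbon with the two chlorine atoms joins the carbon with the hydrogen, and the carbon with the oxygen joins the carbon with the alkyl group. On the product side, C1-C7 is drawn as a single bond and C5-C8 as a double bond. The product holds a four-membered ring.

How long are the two new bonds at the saddle point? The optimised structure there has C1-C8 at 2.75 Å and C7-C5 at 1.72 Å at the transition state. Against these stand a C1-C8 distance of 1.51 Å at the product end of the path and a C7-C5 distance of 1.50 Å.

The charges are IAO charges and the bond orders are of Wiberg's kind, in the IAO basis, at B3LYP-D3(BJ)/def2-SVP. Which of the two new bonds has come further? The bond order of C1-C8 at the transition state, 0.15, is smaller than that of C7-C5, 0.56. C1-C8 stands at 14% of its change in bond order at the transition state, and C7-C5 stands at 56% of its change in bond order. At the transition state, C7-C5 is further along than C1-C8. The two old links between carbon atoms show a bond order of 1.40 for C1-C7 at the transition state and a bond order of 2.28 for C5-C8. Where between reactant and product does this structure lie? On average the two forming bonds stand at 35% of their change in bond order, and this is an early transition state.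

Which partner gives electrons to the other? The gap from the HOMO of partner B to the LUMO of partner A at B3LYP-D3(BJ)/def2-SVP, 4.7 eV, is smaller than the gap from the HOMO of partner A to the LUMO of partner B at B3LYP-D3(BJ)/def2-SVP, 7.8 eV. Partner B has given up 0.28 e of charge at the transition state, and partner A has taken up 0.28 e of charge at the transition state. The terminal carbon of partner B shows a charge of -0.26 e on C8 at the reactant end of the path and then a charge of -0.10 e on C8 at the transition state. The carbon of partner A that bears the oxygen shows a charge of 0.42 e on C7 at the reactant end of the path and then a charge of 0.31 e on C7 at the transition state.

What remains is the energy, and a convention comes with it: unless the sentence names something else, read every energy as free energy (low modes after Grimme, 1 M) at ωB97M-V/def2-TZVP on geometries from B3LYP-D3(BJ)/def2-SVP in the gas phase and every barrier as measured from the separated molecules. What does it cost to bend each partner into shape? The electronic distortion energy of partner A at B3LYP-D3(BJ)/def2-SVP in the gas phase, 29.7 kcal/mol, is larger than that of partner B, 8.4 kcal/mol. Against this cost stands an electronic interaction energy of -30.5 kcal/mol between the two distorted partners at the transition state at B3LYP-D3(BJ)/def2-SVP in the gas phase.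

How high is the barrier? The calculation arrives at a 28.8 kcal/mol barrier at ωB97M-V/def2-TZVP//B3LYP-D3(BJ)/def2-SVP in the gas phase, in free energy (low modes after Grimme, 1 M), above the separated molecules. Where does the step end? The path closes with a reaction energy of -42.3 kcal/mol at ωB97M-V/def2-TZVP//B3LYP-D3(BJ)/def2-SVP in the gas phase, in free energy (low modes after Grimme, 1 M), between the separate, relaxed molecules of the two sides.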